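`COC(=O)C[C:9](=[CH2:5])[CH2:7][S@@:2](C)=[O:1]`

A: Start with the groups on the reacting atoms. S2 is bonded to O1, to a methyl group and to the methylene carbon C7. C7 is bonded to C9, and C9 carries a double bond to the methylene end C5. The remaining substituent on C9 is a methylene group that leads to a methyl ester group.

B: So S2 is joined to the alkene through C7. Write out the step.

A: As drawn, the step is `COC(=O)C[C:9](=[CH2:5])[CH2:7][S@@:2](C)=[O:1]>>COC(=O)C[C:9]([CH2:5][O:1][S:2]C)=[CH2:7]`.

B: Name the bonds that change.

A: C5-O1 forms and C7-S2 breaks. C9-C7 rises to a double bond, C5-C9 drops to a single bond, and S2-O1 drops to a single bond. On the right-hand side, S2 has two neighbours, O1 and the methyl group, and C5 carries O1.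

B: Check the rest of the molecule. The methyl group on S2 and the ester group are drawn alike on both sides, and the methylene group between C9 and the ester group stays in place.

A: Correct. In the transition state, the reacting atoms O1, S2, C7, C9 and C5 form a ring of five atoms.

A: As drawn, from left to right, this step is a [2,3]-sigmatropic rearrangement of an allylic sulfoxide or selenoxide (the Mislow-Evans type).

B: Then set the terms for the path.

A: Throughout, the level is B3LYP-D3(BJ)/def2-SVP in the gas phase and the energies are given in electronic energy, unless something else is named; a barrier is counted from the minimum at the reactant end of the path. In addition, bond orders are Wiberg bond orders in the IAO basis and charges are IAO charges.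

B: Look at C5-O1 and C7-S2 on the path.

A: 49% into the stretch of the path in which the bonds change, the electronic energy at B3LYP-D3(BJ)/def2-SVP in the gas phase stands at 14.9 kcal/mol above the minimum at the reactant end of the path; C5-O1 is 2.18 Å long (bond order 0.28), C7-S2 is 2.43 Å long (0.41).

B: Where does the transition state lie?

A: The transition state comes at 57% of the stretch of the path in which the bonds change.

B: How high is it?

A: The saddle point comes with a barrier of 15.4 kcal/mol in electronic energy above the minimum at the reactant end of the path at B3LYP-D3(BJ)/def2-SVP in the gas phase. Beside it stands a barrier of 28.6 kcal/mol in electronic energy above the minimum at the reactant end of the path at ωB97M-V/def2-TZVP//B3LYP-D3(BJ)/def2-SVP in the gas phase.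

B: How far has the change in bond order come at the saddle point?

A: The two forming and breaking bonds have made 48% of their change in bond order at the transition state, on average: by that measure (under 40% early, over 60% late) it is central; where it lies on the way, in per cent of the stretch, is another measure. The path runs in one stage.

B: Beyond the saddle point, look at C5-O1 and C7-S2 again.

A: 75% into the stretch of the path in which the bonds change, the electronic energy at B3LYP-D3(BJ)/def2-SVP in the gas phase stands at 12.0 kcal/mol above the minimum at the reactant end of the path; C5-O1 is 1.80 Å long (bond order 0.63), C7-S2 is 2.66 Å long (0.18). The point at 75% of that stretch is not the path's end: its energy stands 21.1 kcal/mol above the minimum at the product end of the path. The calculation gives a reaction energy in electronic energy between the minima at the two ends of the path at B3LYP-D3(BJ)/def2-SVP in the gas phase that comes to -9.1 kcal/mol. The def2-SVP basis is too small for the bonds of oxidised sulfur. B3LYP-D3(BJ)/def2-SVP puts this step's reaction energy too low: on the same geometries ωB97M-V/def2-TZVP gives +0.8 kcal/mol. In solution an allylic sulfoxide is as a rule more stable than its sulfenate, so that rearrangement usually runs slightly uphill.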